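The groups at the reacting atoms can be read off this drawing: `COC(=O)[C:1](/[CH:8]=[N:2]/CC(C)C)=[N+:7]=[N-:3]>>COC(=O)[c:1]1[cH:8][n:2](CC(C)C)[n:3][n:7]1`.

As drawn, from left to right, this step is a ring closure of an alpha-diazoimine to a 1,2,3-triazole.

What is the molecule on the left? It is an open chain with no ring. C1 carries the methyl ester group and is doubly bonded to N7, the inner atom of the diazo group. N7 bears the positive formal charge, and the end atom N3 bears the negative one. The other substituent on C1 is the imine carbon C8, which carries one hydrogen and is doubly bonded to N2.

What sits at the two atoms that become bonded? N2 carries an isobutyl group, attached through its methylene end. N3 carries no group, and its one partner on the left is N7.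

What is the molecule on the right? It is a neutral triazole, with a ring of five atoms running C1, C8, N2, N3, N7. Three ring atoms in a row are nitrogen.

Which bonds change? N2-N3 is the new bond, joining the end of the diazo group to the imine nitrogen. As drawn, no bond is gone. In a drawing of the ring with localised double bonds, C8-C1 gains double-bond character, and N2-C8 and C1-N7 each drop to a single bond. The formal charges on N7 and N3 are gone.

The comparison is of electronic energies in the gas phase; the two levels differ in how the energy is computed, not in the structures: the geometries are those of B3LYP-D3(BJ)/def2-SVP; reaction energies are differences between the reactant and the product, each at its lowest located minimum.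

The reaction energy of this step is -18.3 kcal/mol at B3LYP-D3(BJ)/def2-SVP, -22.2 kcal/mol at ωB97M-V/def2-TZVP: a shift of -3.9 kcal/mol.

Among the 92 steps counted for this class, the shift has a median of -4.5 kcal/mol, eight of ten from -5.7 kcal/mol to -3.9 kcal/mol; this step is among those counted and lies at the upper end of that span.

For a further step of this class, its reaction energy at B3LYP-D3(BJ)/def2-SVP less 4.5 kcal/mol stands for the one at ωB97M-V/def2-TZVP; 1.2 kcal/mol is the margin (how far that span reaches from its median); the margin tells how well the one level can stand in for the other in this class, not how accurate either is.

For this step the rule yields -18.3 kcal/mol less 4.5 kcal/mol, that is -22.8 kcal/mol; at ωB97M-V/def2-TZVP the calculation gives -22.2 kcal/mol; the difference, 0.6 kcal/mol, is inside the margin.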